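I read the drawing first: `C1CC(C)(C)Oc2c(C=O)c(O)c([CH:9]=[O:2])c(O)c12.C1C[CH:7]=[C:8](CC1)[N:1]1[C@@H](CCC1)C([OH:3])=O>>C1[C@@H:7](/[C:8](=[N+:1]2\[C@H](C(=O)[O-:3])CCC2)CCC1)[C@@H:9]([OH:2])c1c(c(c2c(CCC(O2)(C)C)c1O)C=O)O`. C9 is an aldehyde carbon bonded to O2, and the ring carbons on both sides of it bear hydroxyl groups. C7 is the enamine carbon with one hydrogen. C8 sits next to it and bears N1, the proline nitrogen. O3 is the hydroxyl oxygen of the carboxylic acid and holds H3. I can fix the bond changes now. C9-C7 forms, O2-H3 forms and H3-O3 breaks. C8-C7 turns into a single bond, N1-C8 becomes a double bond, and C9-O2 becomes a single bond. In the product N1 carries a positive charge and O3 a negative one.

As drawn, the step is an addition of a proline enamine to an aldehyde.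

What height should I look for? The forecaster reasoned that this aldehyde would not be an especially good electrophile. It expected addition to give up the conjugation of the carbonyl with the ring and a strong contact to O2. The barrier should then exceed that of a simple aliphatic aldehyde. The forecaster argued that pairing of the acid with the carbonyl and dispersion would offset part of the intrinsic barrier.

And the energy of the step? The forecaster reasoned that a carbon-carbon sigma bond in place of a carbon-oxygen pi bond should be favourable. It expected the zwitterion to be costly and the aldehyde conjugation to be lost. It thought that the nearby opposite charges and new contacts to the carboxylate would recover some of that cost.

Now I need an energy. The measure is gas-phase electronic energy, from the separated molecules, if nothing else is said. Behind both geometries and energies stands the neural network potential OrbMol v2. For this saddle point I write down a barrier that comes to 4.5 kcal/mol in electronic energy above the separated molecules. The blind guess of 12.0 kcal/mol for the barrier in electronic energy above the separate molecules lies 7.5 kcal/mol over the calculated value. The path was traced from a single initial conformer.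

Next I change the kind of energy. In the treatment of low modes after Grimme, each vibration's entropy lies between that of a harmonic oscillator and that of a free rotor, the softer the vibration the closer to the rotor, while zero-point energy and enthalpy stay harmonic. Free energy (298 K and 1 atm, Grimme's treatment of low modes) in place of electronic energy lifts the barrier counted from the separated molecules by 15.7 kcal/mol. I commit to a barrier that comes to 20.2 kcal/mol in free energy above the separated molecules.

Where does the count begin? The two partners can be taken apart or together. The electronic barrier is 10.6 kcal/mol higher from the complex of both partners than from the separate molecules. I note a barrier that comes to 15.1 kcal/mol in electronic energy above the complex of both partners. Its counterpart is a barrier that comes to 15.9 kcal/mol in free energy above the partners' complex.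

Last comes the product side. I record a reaction energy of -10.4 kcal/mol in electronic energy between the separated, relaxed molecules of the two sides. The blind forecast of -3.0 kcal/mol for the reaction energy in electronic energy between the isolated, relaxed molecules of the two sides lies 7.4 kcal/mol over the calculated value. I also record a reaction energy of 0.2 kcal/mol in electronic energy between the minima at either end (from the complex, not from the isolated molecules). The potential approximates ωB97M-V/def2-TZVPD. To agree with DFT on like steps, the energy of the saddle point was lowered by three tenths of a kcal/mol.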